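`CO[C:3](=[CH2:6])[CH2:8][O:9][C:7](OC)=[S:4]`

Six atoms make up the ring in which the bonds change: S4, C7, O9, C8, C3 and C6, as the reaction `CO[C:3](=[CH2:6])[CH2:8][O:9][C:7](OC)=[S:4]>>CO[C:3]([CH2:6][S:4][C:7](OC)=[O:9])=[CH2:8]` shows. The step drawn here, read from left to right, is a [3,3] rearrangement of an O-allylic thiono compound to the S-allylic thiolo compound, drawn as one step. Read around that ring, the drawing demands two changes of connection: S4-C6 forms and O9-C8 breaks. The remaining ring bonds change with them: S4-C7 drops to a single bond, C7-O9 rises to a double bond, C3-C6 drops to a single bond, and C8-C3 rises to a double bond. C3 and C7 each carry a methoxy group. In the calculation the saddle point of this step is a chair.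

A sceptic wants to know what any quoted barrier actually is. Which kind of energy does it count? From which structure is it counted? Which method and which medium produced it? How far does it move when each of these choices changes? And where does the step end?

To begin with, here the level is ωB97M-V/def2-TZVP//B3LYP-D3(BJ)/def2-SVP in the gas phase, energies are told in electronic energy and a barrier is measured from the reactant at its lowest located minimum, save where something else is named. On that footing the step has a barrier that comes to 36.7 kcal/mol above the reactant at its lowest located minimum, in electronic energy at ωB97M-V/def2-TZVP//B3LYP-D3(BJ)/def2-SVP in the gas phase.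

This figure leaves out vibration, so vibration is the first thing to ask about. Zero-point energy is the vibrational energy that a molecule keeps even in its lowest vibrational state. With that term counted, the step has a barrier that comes to 34.8 kcal/mol above the reactant at its lowest located minimum, in electronic energy with zero-point energy at ωB97M-V/def2-TZVP//B3LYP-D3(BJ)/def2-SVP in the gas phase.

What does enthalpy make of the same saddle point? Next comes a barrier that comes to 34.6 kcal/mol above the reactant at its lowest located minimum, in enthalpy at ωB97M-V/def2-TZVP//B3LYP-D3(BJ)/def2-SVP in the gas phase.

Free energy is the next demand, and the calculation brings a barrier that comes to 35.5 kcal/mol above the reactant at its lowest located minimum, in free energy (harmonic, 1 atm) at ωB97M-V/def2-TZVP//B3LYP-D3(BJ)/def2-SVP in the gas phase. Does the treatment of the low modes matter? A separate treatment of those modes brings a barrier that comes to 35.3 kcal/mol above the reactant at its lowest located minimum, in free energy (low modes after Grimme, 1 atm) at ωB97M-V/def2-TZVP//B3LYP-D3(BJ)/def2-SVP in the gas phase.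

The standard state is still untested. One change of standard state gives a barrier that comes to 35.5 kcal/mol above the reactant at its lowest located minimum, in free energy (harmonic, 1 M) at ωB97M-V/def2-TZVP//B3LYP-D3(BJ)/def2-SVP in the gas phase. The same change with the low modes treated separately gives a barrier that comes to 35.3 kcal/mol above the reactant at its lowest located minimum, in free energy (low modes after Grimme, 1 M) at ωB97M-V/def2-TZVP//B3LYP-D3(BJ)/def2-SVP in the gas phase.

So far one method has carried every figure, and the sceptic asks what the others report. Keeping the structures of the saddle point and of the minima on both sides as B3LYP-D3(BJ)/def2-SVP gave them, the barrier in electronic energy above the reactant at its lowest located minimum in the gas phase is 30.0 kcal/mol at B3LYP-D3(BJ)/def2-SVP, 32.8 kcal/mol at PBE0-D3(BJ)/def2-TZVP, 36.8 kcal/mol at ωB97X-D/def2-TZVP and 36.7 kcal/mol at ωB97M-V/def2-TZVP. What does each move amount to, taken from the level that made the structures? From B3LYP-D3(BJ)/def2-SVP to PBE0-D3(BJ)/def2-TZVP//B3LYP-D3(BJ)/def2-SVP the barrier, counted from the reactant at its lowest located minimum, rises by 2.8 kcal/mol; both barriers are in electronic energy in the gas phase. From B3LYP-D3(BJ)/def2-SVP to ωB97X-D/def2-TZVP//B3LYP-D3(BJ)/def2-SVP the barrier, counted from the reactant at its lowest located minimum, rises by 6.8 kcal/mol; both barriers are in electronic energy in the gas phase.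

The surrounding medium is the last choice to test, with two continuum models for each of two media. The barrier, counted from the reactant at its lowest located minimum, falls by 2.4 kcal/mol on the way from the gas phase into a conductor-like polarizable continuum model of acetonitrile, at B3LYP-D3(BJ)/def2-SVP, in electronic energy, and the barrier, counted from the reactant at its lowest located minimum, falls by 2.1 kcal/mol on the way from the gas phase into the SMD (solvation model based on density) continuum model of acetonitrile, at B3LYP-D3(BJ)/def2-SVP, in electronic energy. The barrier, counted from the reactant at its lowest located minimum, falls by 1.2 kcal/mol on the way from the gas phase into a conductor-like polarizable continuum model of toluene, at B3LYP-D3(BJ)/def2-SVP, in electronic energy, and the barrier, counted from the reactant at its lowest located minimum, moves by 0.8 kcal/mol on the way from the gas phase into the SMD (solvation model based on density) continuum model of toluene, at B3LYP-D3(BJ)/def2-SVP, in electronic energy: the two values count as about the same.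

Where does the step lead? The path closes with a reaction energy of -9.8 kcal/mol between the minima at the two ends of the path, in electronic energy at B3LYP-D3(BJ)/def2-SVP in the gas phase. The step ends with a reaction energy of -10.6 kcal/mol between the minima at the two ends of the path, in electronic energy at ωB97M-V/def2-TZVP//B3LYP-D3(BJ)/def2-SVP in the gas phase.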